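`COC(=O)C[N+:4](=[CH2:6])[O-:2].FC(F)(F)C[C:9]#[CH:7]`

Look at what both reactions share. The molecule `COC(=O)C[N+:4](=[CH2:6])[O-:2]` is identical in each: C6, a methylene end, and the oxygen O2 both sit on N4, and an ester group hangs on the same nitrogen through a further methylene. It meets a terminal alkyne, with C7 at the open end and C9 carrying the side chain. For the trifluoromethyl member the whole reaction reads `COC(=O)C[N+:4](=[CH2:6])[O-:2].FC(F)(F)C[C:9]#[CH:7]>>COC(=O)C[N:4]1[CH2:6][C:9](CC(F)(F)F)=[CH:7][O:2]1`. Follow the labels: C6 bonds to C9 and O2 bonds to C7, so a ring of five atoms closes, made of N4, C6, C9, C7 and O2. C6-N4 drops to a single bond, and C7-C9 drops from a triple to a double bond.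

So what differs? The alkyne of the second member is `FC(F)C[C:9]#[CH:7]`: one fluorine of the trifluoromethyl group has become a hydrogen, giving the difluoromethyl group. Where does that change sit? The fluorinated carbon belongs to no ring atom's immediate surroundings: a methylene carbon stands between it and C9, and C9 is the atom that gains a bond. Does a change at that distance reach the barrier at all? Does it touch C6-C9, at the carbon bearing the side chain, differently from O2-C7?

Begin with the energy. What follows is electronic energy at ωB97M-V/def2-TZVP on geometries from B3LYP-D3(BJ)/def2-SVP in the gas phase wherever nothing else is named, with each barrier counted from the separated molecules. In the calculation, going from the trifluoromethyl member to the difluoromethyl member raises the barrier in electronic energy above the separated molecules at ωB97M-V/def2-TZVP//B3LYP-D3(BJ)/def2-SVP in the gas phase by 1.5 kcal/mol, from 9.4 kcal/mol to 10.9 kcal/mol.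

Now turn to the transition states. Charges are IAO charges and bond orders are Wiberg bond orders in the IAO basis, at B3LYP-D3(BJ)/def2-SVP. Has C6-C9 come further than O2-C7 in the trifluoromethyl member? Here is the computed answer: at the transition state of the trifluoromethyl member, C6-C9 and O2-C7 are about equally far along. And what do you find when you ask the same of the difluoromethyl member? C6-C9 and O2-C7 are about equally far along at the transition state of the difluoromethyl member. Where on the path do these saddle points stand? The transition state is early in both members.

Next, set the remaining measures of the two structures side by side: the two members are about the same in the mean share of their change in bond order that the two forming bonds have made, the charge on C6, the charge on O2, the charge on C9, the charge on C7 and the synchronicity, all at the transition state.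

Where does the step end? The products are `COC(=O)CN1CC(CC(F)(F)F)=CO1` and `COC(=O)CN1CC(CC(F)F)=CO1`, and the reaction energy in electronic energy between the separate, relaxed molecules of the two sides at ωB97M-V/def2-TZVP//B3LYP-D3(BJ)/def2-SVP in the gas phase for the trifluoromethyl member, -54.3 kcal/mol, and that for the difluoromethyl member, -54.7 kcal/mol, are about the same.

One barrier comparison remains for you to set beside the one you have already seen: the barrier in electronic energy above the separated molecules at B3LYP-D3(BJ)/def2-SVP in the gas phase for the trifluoromethyl member, 2.8 kcal/mol, and that for the difluoromethyl member, 3.6 kcal/mol, are about the same.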